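Question: for the reaction `CC(C)[C:4]1=[CH:9][C:1](=O)[C@@H:8]1C#N>>CC(C)/[C:4]([CH:9]=[C:1]=O)=[CH:8]\C#N`, which bonds change and how high is the barrier to the step?

C4 carries the isopropyl group, C8 carries the cyano group and one hydrogen, and C1 carries the ketone oxygen. C9 carries one hydrogen and links C4 to C1. The reactant is a ring of four carbons, C1, C9, C4 and C8, and each of these four atoms is a reacting atom. C4-C9 is the double bond of the ring, and C1 lies next to it as the carbonyl carbon, so the ring is a cyclobutenone. C8 is the one saturated ring carbon and a stereocentre, and it is bonded to both C1 and C4.

The product has no ring. Its chain branches at C4, which still carries the isopropyl group: one arm runs through C9 to C1, now the ketene carbon with double bonds to C9 and to oxygen, and the other arm is C8 with the cyano group. C4-C8 is drawn as a double bond with the cyano group cis to the isopropyl group.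

Setting the two drawings side by side gives the bond changes. C1-C8 breaks and no bond forms, so a single ring opening turns the ketone into a ketene. C1-C9 rises to a double bond. C4-C8 rises to a double bond. C9-C4 drops to a single bond. The oxygen, the isopropyl group and the cyano group stay on the carbons that carried them. Reactant and product are isomers, and one saddle point joins them.

Each number in a solvent rests on single points at the gas-phase geometries, in electronic energy at B3LYP-D3(BJ)/def2-SVP, and is set against the gas phase; the barrier is counted from the minimum at the reactant end of the path; up to 0.5 kcal/mol counts as about the same. The calculation gives the ring opening a barrier of 17.6 kcal/mol in the gas phase. The conductor-like model raises the barrier by 1.0 kcal/mol in acetonitrile and raises it by 0.6 kcal/mol in toluene. SMD raises the barrier by 1.5 kcal/mol in acetonitrile and raises it by 1.1 kcal/mol in toluene. The conductor-like model and SMD lie within 0.5 kcal/mol of each other in the barrier, for each solvent. The charges are IAO charges. The labelled atoms are C1, the carbonyl carbon, C9 and C4, the two carbons of the ring's double bond, and C8, the ring carbon with the cyano group; at them C1-C8 breaks, C1-C9 and C4-C8 gain double-bond character, and C9-C4 drops to a single bond. At the transition state the labelled atoms bear 0.22 e more charge, signs aside, than at the reactant end of the path. Take 100 steps computed alike whose labelled atoms bear over 0.10 e more charge, signs aside, at the transition state: acetonitrile in the conductor-like model lowers the barrier in 64 of them, leaves it about the same in 20 and raises it in 16; this step is among the 16 with the higher barrier; in SMD acetonitrile raises this step's barrier.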